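Let us put the step on the board: `O[C@H]1[C@H:7]([C@@H](O[C@@H]1CO)c1c2c(c(ncn2)NCCCC)[nH]n1)O.[N:9]1(C(c2c(C1=O)cccc2)=O)[O:3]>>[C@H]1(O)[C:7](O)[C@@H](O[C@@H]1CO)c1n[nH]c2c(ncnc12)NCCCC.c1cccc2C([N:9]([OH:3])C(=O)c21)=O`. The substrate carries a five-membered ring with one ring oxygen. C7 belongs to that ring and bears a hydroxyl group and H7. One ring neighbour of C7 bears a second hydroxyl group, and the other bears the fused bicyclic ring system with its butylamino group. In the phthalimide oxyl, O3 sits on N9, and N9 stands between two carbonyl groups. The drawing shows a hydrogen atom transfer to the phthalimide N-oxyl radical. Comparing the two sides of the drawing, we see that C7-H7 breaks and H7-O3 forms. N9-O3 is drawn as a single bond on both sides.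

Three questions now stand on the board. Where does H7 sit between C7 and O3 at the transition state? What does N9-O3 look like across the three structures? How high does the barrier lie?

We begin with two reference lengths for the bonds to H7: a C7-H7 distance of 1.09 Å at the start of the path and an H7-O3 distance of 0.98 Å at the product end. With those written down, we turn to H7 itself. The saddle point shows 1.26 Å for H7-O3 and 1.30 Å for C7-H7. The same structure has N9-O3 of length 1.32 Å in the transition structure. For comparison, we write beside it an N9-O3 distance of 1.25 Å at the start of the path and an N9-O3 distance of 1.36 Å at the path's product end.

Now we come to the energies: the scale is gas-phase electronic energy, from the two partners' complex. Behind the structures and energies stands OrbMol v2, a neural network potential. The potential was fitted to ωB97M-V with def2-TZVPD. A small network trained on like steps at the potential's target DFT level corrected each electronic energy. How high is the climb for this pair? In the calculation this step has a barrier of 22.5 kcal/mol. And how do the two sides of the drawing compare in energy? The computation gives a 12.2 kcal/mol reaction energy, from the first minimum to the last, where the products stay together as one complex. The start is one located arrangement of the partners, in one conformer, which need not be the lowest. Electronic energies contain no zero-point energy, while a hydrogen moves in this step. A hydrogen bond that is not drawn joins a hydroxyl hydrogen that stays on its atom to a carbonyl oxygen (two bonds from N9) at all three points.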